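`C/[N:5]=[C:9](\C)[O:2][C:4](=O)c1ccc(F)cc1`

N5-C4 and O2-C4 are the two bonds to be reckoned with in `C/[N:5]=[C:9](\C)[O:2][C:4](=O)c1ccc(F)cc1>>C[N:5]([C:9](C)=[O:2])[C:4](=O)c1ccc(F)cc1`. The step drawn here, read from left to right, is a Mumm rearrangement.

What is the molecule on the left? It is an isoimide. N5 carries a methyl group and is joined to C9 by a double bond. C9 carries another methyl group and O2, and O2 is joined to C4. C4 is a carbonyl carbon, and its other neighbour is a benzene ring with fluorine in the para position.

What is the molecule on the right? It is an imide, an isomer of the molecule on the left. N5 is joined to three carbons: its methyl carbon, C9 and C4. C9 and C4 are both carbonyl carbons, and O2 is the carbonyl oxygen on C9.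

Which bonds are new, and which are gone? N5-C4 forms and O2-C4 breaks, and C4 passes from O2 to N5. C9-O2 rises to a double bond, and C9-N5 drops to a single bond.

Both levels are run on one set of geometries, from B3LYP-D3(BJ)/def2-SVP; the comparison is of electronic energies in the gas phase; each reaction energy is taken between the reactant and the product, each at its lowest located minimum. From B3LYP-D3(BJ)/def2-SVP to ωB97M-V/def2-TZVP this step's reaction energy goes from -15.6 kcal/mol to -14.0 kcal/mol: a shift of +1.6 kcal/mol. Over 147 counted steps of this class, the shift has its median at +2.3 kcal/mol; +1.5 kcal/mol to +3.1 kcal/mol holds eight of ten; this step is among those counted and lies inside that span. With a further step of this class in hand, add 2.3 kcal/mol to its reaction energy at B3LYP-D3(BJ)/def2-SVP to estimate the one at ωB97M-V/def2-TZVP, allowing 0.8 kcal/mol, as far as that span reaches from the median; the margin is on the shift between the two levels alone, not on how accurate either level is. Worked on this step, -15.6 kcal/mol plus 2.3 kcal/mol makes -13.3 kcal/mol, against -14.0 kcal/mol at ωB97M-V/def2-TZVP, a gap of 0.7 kcal/mol, inside the margin.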